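The first thought on seeing the structures goes to the seven-membered ring, where a sulfur atom with its two oxygens sits between two methylene carbons: `CCC(=O)[C:5]1=[CH:6][CH2:3][S:1](=O)(=O)[CH2:7][CH:4]=[C:2]1C>>CCC(=O)/[C:5]([CH:6]=[CH2:3])=[C:2](\C)[CH:4]=[CH2:7].O=[S:1]=O`. As drawn, from left to right, this step is a cheletropic loss of sulfur dioxide from a 2,7-dihydrothiepine 1,1-dioxide to a hexa-1,3,5-triene whose middle double bond is cis along the chain. In the triene that forms, the chain runs cis through the middle double bond, so the two other groups on that bond, one of them a methyl group, stand cis to each other; whether the bond is labelled E or Z depends only on the priority ranks of its groups.

Read round from sulfur, the ring runs S1, C3, C6, C5, C2, C4, C7 and back to S1. The propanoyl group stands on C5 and the methyl group on C2, the two ring carbons joined by the drawn single bond C5-C2. As drawn, C3-S1 and C7-S1 break, and sulfur leaves with both oxygens as sulfur dioxide. In the open chain C3-C6, C4-C7 and C5-C2 each rises to a double bond, and C6-C5 and C2-C4 each drops to a single bond.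

The forecaster pictured a single motion in which both carbon-sulfur bonds break together and the six ring carbons unfold into the open chain. It reasoned that six pi electrons take part (a miscount, as the triene's six and the sulfur lone pair of sulfur dioxide make this an eight-electron step) and that the process should be thermally allowed. The forecaster thought that the methyl group on C2 would be a mild donor and would stabilize the developing double bond slightly. The forecaster reasoned that the propanoyl group on C5 would conjugate with the new C5-C2 double bond, and that this would lower the energy of the emerging triene. A transition state with partial triene character should share in that lowering. The forecaster expected a barrier somewhat below that of an unsubstituted five-membered sulfone. The forecaster assumed that the carbonyl group would polarize the side running through C5, C6 and C3. C3-S1 should then stretch slightly less, and C7-S1 should be the longer of the two bonds at the transition state. Both bonds should be stretched well beyond a normal carbon-sulfur single bond, while neither should be fully broken. The forecaster concluded that the transition state should be central.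

The optimised saddle point carries a single imaginary frequency of 228i cm-1, and the path runs in one stage. Of the two bonds that break, the one at C3 comes first in the telling. The path runs from a C3-S1 distance of 1.85 Å at the reactant end of the path to a C3-S1 distance of 2.30 Å at the transition state. The forecast of 2.32 Å for C3-S1 was 0.02 Å too long, which counts as a hit. The other carbon-sulfur bond runs from a C7-S1 distance of 1.85 Å at the reactant end of the path to a C7-S1 distance of 2.54 Å at the transition state. The forecast of 2.42 Å for C7-S1 was 0.12 Å too short, which counts as a hit.

How far have the two bonds come at the saddle point? By bond order is meant the Wiberg bond order in the IAO basis, by charge the IAO charge, at B3LYP-D3(BJ)/def2-SVP. Bond order gives a second measure beside the distances: the bond order of C3-S1 at the transition state, 0.30, is larger than that of C7-S1, 0.18. Counted as progress, C3-S1 stands at 59% of its change in bond order at the transition state, and C7-S1 stands at 76% of its change in bond order. C7-S1 is further along than C3-S1 at the transition state. The two breaking bonds have made 67% of their change in bond order on average at the transition state. The blind forecast that the transition state would be central does not hold: this is a late transition state.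

Within the carbon frame, the saddle point has a C3-C6 bond order of 1.48 at the transition state, a C4-C7 bond order of 1.60 and a C5-C2 bond order of 1.39. Next to these stand a C6-C5 bond order of 1.31 and a C2-C4 bond order of 1.28. The charges come next, each atom beside its own starting value. The path leads from S1 with a charge of 1.91 e at the reactant end of the path to S1 with a charge of 1.45 e at the transition state. At the first of the two carbons it leads from C3 with a charge of -0.44 e at the reactant end of the path to C3 with a charge of -0.34 e at the transition state. At the second it leads from C7 with a charge of -0.44 e at the reactant end of the path to C7 with a charge of -0.28 e at the transition state. C3-S1 makes up 65% of the stretching of the two breaking bonds in the imaginary mode, while C7-S1 makes up 35% of the stretching of the two breaking bonds in the imaginary mode.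

What remains is the energy of the step. Energies are given in electronic energy at M06-2X/def2-TZVP//B3LYP-D3(BJ)/def2-SVP in the gas phase, unless something else is named, and a barrier is counted from the reactant at its lowest located minimum. Between the two sides of the reaction stands a 24.5 kcal/mol reaction energy in electronic energy between the separate, relaxed molecules of the two sides at M06-2X/def2-TZVP//B3LYP-D3(BJ)/def2-SVP in the gas phase. The climb to the saddle point comes out as a 38.7 kcal/mol barrier in electronic energy above the reactant at its lowest located minimum at M06-2X/def2-TZVP//B3LYP-D3(BJ)/def2-SVP in the gas phase. The blind forecast of 29.0 kcal/mol for the barrier in electronic energy above the reactant at its lowest located minimum at M06-2X/def2-TZVP//B3LYP-D3(BJ)/def2-SVP in the gas phase was 9.7 kcal/mol too low.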